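Take the bonds to be made in `c1ccc([C:5]#[N+:2][S-:1])cc1.c1coc(C[C:8]#[CH:4])n1>>c1ccc(-[c:5]2[n:2][s:1][cH:4][c:8]2Cc2ncco2)cc1`: C5-C8 and S1-C4 are the new ones. What has to break? The drawing marks no bond as broken outright, and no atom leaves either molecule. Look at the left side: C5 and N2 share a triple bond, and C8 and C4 share another. On the right, those four atoms and S1 stand in a five-membered ring. Which end goes where? S1 bonds to C4, the alkyne carbon that carries the hydrogen, and C5, which bears the phenyl group, bonds to C8, which bears the methylene link to the oxazole ring.

The step drawn here, read from left to right, is a 1,3-dipolar cycloaddition of a nitrile sulfide to an alkyne.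

The saddle point and the minima on both sides were optimised at B3LYP-D3(BJ)/def2-SVP, in the gas phase. Every other level you meet here is a single point on those geometries. So you have two questions to keep open. How high is the barrier at each level? And how far apart are the numbers for this one saddle point?

The setting, unless another is named: electronic energy, B3LYP-D3(BJ)/def2-SVP, the gas phase, with a barrier measured from the separated molecules.

Start at the geometry's own level. What is the barrier there? The calculation finds a 5.9 kcal/mol barrier at B3LYP-D3(BJ)/def2-SVP in the gas phase, in electronic energy, above the separated molecules. And the step as a whole? For that you have a reaction energy of -81.1 kcal/mol at B3LYP-D3(BJ)/def2-SVP in the gas phase, in electronic energy, between the separate, relaxed molecules of the two sides.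

Now keep the basis set and turn to B3LYP/def2-SVP. What do you get on the same structures? This single point yields a 19.0 kcal/mol barrier at B3LYP/def2-SVP//B3LYP-D3(BJ)/def2-SVP in the gas phase, in electronic energy, above the separated molecules. For the step as a whole, it gives a reaction energy of -71.2 kcal/mol at B3LYP/def2-SVP//B3LYP-D3(BJ)/def2-SVP in the gas phase, in electronic energy, between the separate, relaxed molecules of the two sides. From B3LYP-D3(BJ)/def2-SVP to B3LYP/def2-SVP//B3LYP-D3(BJ)/def2-SVP the barrier, counted from the separated molecules, rises by 13.1 kcal/mol; both barriers are in electronic energy in the gas phase.

Next, one basis set after the other: what does B3LYP-D3(BJ)/def2-TZVP give? Here the saddle point comes out with a 9.0 kcal/mol barrier at B3LYP-D3(BJ)/def2-TZVP//B3LYP-D3(BJ)/def2-SVP in the gas phase, in electronic energy, above the separated molecules. The whole step has a reaction energy of -77.5 kcal/mol at B3LYP-D3(BJ)/def2-TZVP//B3LYP-D3(BJ)/def2-SVP in the gas phase, in electronic energy, between the separate, relaxed molecules of the two sides. From B3LYP-D3(BJ)/def2-SVP to B3LYP-D3(BJ)/def2-TZVP//B3LYP-D3(BJ)/def2-SVP the barrier, counted from the separated molecules, rises by 3.1 kcal/mol; both barriers are in electronic energy in the gas phase.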